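`C[N+:5]([C-:2](C1CC1)[CH:9]=[CH2:8])=[CH2:3]>>C[N:5]1[C:2](C2CC2)=[CH:9][CH2:8][CH2:3]1`

`C[N+:5]([C-:2](c1ccccc1F)[CH:9]=[CH2:8])=[CH2:3]>>C[N:5]1[C:2](c2ccccc2F)=[CH:9][CH2:8][CH2:3]1`

Read from left to right, both reactions drawn here are of one class: each is a 1,5-electrocyclisation of a C-vinyl azomethine ylide.

The reacting chain is the same in the cyclopropyl member and the 2-fluorophenyl member: it runs from the methylene end C3 through N5 and C2 to the vinyl group C9-C8. In each reactant, N5 carries a methyl group and a formal positive charge and is double-bonded to C3, while C2 carries a formal negative charge. In both reactions the new bond C3-C8 forms, joining the two ends of the chain, and no bond breaks outright. As drawn, N5-C3 drops to a single bond, C9-C8 drops to a single bond, and C2-C9 rises to a double bond. The one group that differs stands on C2: a cyclopropyl ring in the cyclopropyl member and a 2-fluorophenyl ring in the 2-fluorophenyl member, with the fluorine on the ring carbon next to the one bonded to C2. C2 is bonded to N5 and C9 and is an end of C2-C9, but it is no end of C3-C8. Each product is a neutral five-membered ring holding one nitrogen, which bears the methyl group. The ring has one carbon-carbon double bond, and the varied group sits on the carbon of that double bond beside the nitrogen.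

Each structure is the one optimised at B3LYP-D3(BJ)/def2-SVP, whatever the level of its energy; for either member a barrier is the height above the reactant at its lowest located minimum; the numbers compared are electronic energies in the gas phase; which barrier is the lower is said only for gaps over 1.0 kcal/mol.

At B3LYP-D3(BJ)/def2-SVP the barrier is 12.7 kcal/mol for the cyclopropyl member and 12.0 kcal/mol for the 2-fluorophenyl member; at 0.7 kcal/mol apart the two are too close to call.

At B3LYP-D3(BJ)/def2-TZVP one finds a barrier of 13.5 kcal/mol for the cyclopropyl member and of 12.2 kcal/mol for the 2-fluorophenyl member, a gap of 1.3 kcal/mol with the 2-fluorophenyl member as the lower.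

From B3LYP-D3(BJ)/def2-SVP to B3LYP-D3(BJ)/def2-TZVP the cyclopropyl member's barrier moves by +0.8 kcal/mol and the 2-fluorophenyl member's by +0.2 kcal/mol; taken as the 2-fluorophenyl member's barrier less the cyclopropyl member's, the gap is -0.7 kcal/mol at B3LYP-D3(BJ)/def2-SVP and -1.3 kcal/mol at B3LYP-D3(BJ)/def2-TZVP, a move of 0.6 kcal/mol.

With 123 pairs of 79 reactions of this class counted, the same change of level moves a barrier by 0.7 kcal/mol in the median and a pair's gap by 0.2 kcal/mol, sizes without sign; eight of ten gaps move by 0.4 kcal/mol or less; where the gap is called at B3LYP-D3(BJ)/def2-SVP, in 61 pairs, the order holds at B3LYP-D3(BJ)/def2-TZVP in 55, turns in none and is too close to call in 6; this pair is among those counted.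

With a further pair of the class in view, what the gap is at B3LYP-D3(BJ)/def2-SVP serves as the estimate at B3LYP-D3(BJ)/def2-TZVP, and 0.4 kcal/mol is what eight of ten keep within; against a gap's 0.2 kcal/mol, a barrier's own median move is 0.7 kcal/mol: twice as much or more; these numbers are on the change of level alone, not on how true either level is.

The gap of this pair moves by 0.6 kcal/mol, which lies beyond the 0.4 kcal/mol of eight in ten; the order of the two is too close to call at B3LYP-D3(BJ)/def2-SVP and called at B3LYP-D3(BJ)/def2-TZVP, with the 2-fluorophenyl member the lower.

How often such an estimate holds was counted on some computed cases of the class; for further cases it may hold less often.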